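`c1ccc([C:4]([CH:6]=[C:8]=[O:1])=[O:10])cc1.CCO[C:5]#[CH:9]`

Let's put the two reactions on the board and read the drawing. The ketene `c1ccc([C:4]([CH:6]=[C:8]=[O:1])=[O:10])cc1` carries a benzoyl group: C8 is the ketene carbon, bonded to O1 and C6, and C6 is bonded to C4, which bears O10 and the phenyl ring. Its partner is an alkyne with a hydrogen on C9 and one group on C5. In one member that partner is `CCO[C:5]#[CH:9]`, with the ethoxy group on C5. In the other it is `CS[C:5]#[CH:9]`, with the methylthio group on C5. For the ethoxy member we write `c1ccc([C:4]([CH:6]=[C:8]=[O:1])=[O:10])cc1.CCO[C:5]#[CH:9]>>CCO[c:5]1[o:10][c:4](-c2ccccc2)[cH:6][c:8](=[O:1])[cH:9]1`, and for the methylthio member `c1ccc([C:4]([CH:6]=[C:8]=[O:1])=[O:10])cc1.CS[C:5]#[CH:9]>>CS[c:5]1[o:10][c:4](-c2ccccc2)[cH:6][c:8](=[O:1])[cH:9]1`.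

The varied group sits directly on C5, an atom that gains a bond. Two new bonds form, O10-C5 and C8-C9. The product holds a six-membered ring.

The forecaster reasoned that the ketene would act as an electron-poor four-atom partner, so that the nucleophilicity of C9 toward C8 would govern the barrier. It expected the ethoxy oxygen to donate strongly into the triple bond and to place negative character on C9. The forecaster thought the sulfur of the methylthio group would overlap less well with the carbon orbitals and would leave C9 less nucleophilic. The forecaster concluded that the ethoxy member would have the lower barrier, and it guessed a size for the gap.

Energies are given in electronic energy at ωB97M-V/def2-TZVP//B3LYP-D3(BJ)/def2-SVP in the gas phase, unless something else is named, and a barrier is counted from the separated molecules. On the direction of the effect, the blind forecast that the ethoxy member would have the lower barrier holds: the barrier in electronic energy above the separated molecules at ωB97M-V/def2-TZVP//B3LYP-D3(BJ)/def2-SVP in the gas phase for the ethoxy member, 8.8 kcal/mol, is lower than that for the methylthio member, 13.2 kcal/mol. The blind forecast of 2.5 kcal/mol for the gap by which the ethoxy member would lie below the other, both barriers taken in electronic energy above the separated molecules at ωB97M-V/def2-TZVP//B3LYP-D3(BJ)/def2-SVP in the gas phase, came out 1.9 kcal/mol too small, which counts as a hit. We keep the difference itself on the board: the barrier in electronic energy above the separated molecules at ωB97M-V/def2-TZVP//B3LYP-D3(BJ)/def2-SVP in the gas phase of the ethoxy member lies 4.4 kcal/mol below that of the methylthio member. Beside it we write a second comparison: the barrier in electronic energy above the separated molecules at B3LYP-D3(BJ)/def2-SVP in the gas phase for the methylthio member, 5.2 kcal/mol, is higher than that for the ethoxy member, 2.1 kcal/mol.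

Now we look inside each transition state. The charges are IAO charges and the bond orders are of Wiberg's kind, in the IAO basis, at B3LYP-D3(BJ)/def2-SVP. We begin at the atom that carries the group, with O10-C5. The two members are about the same in the share of its change in bond order that O10-C5 has made and the charge on O10, all at the transition state. Next comes the other new bond: the share of its change in bond order that C8-C9 has made at the transition state of the ethoxy member, 25%, is smaller than that at the transition state of the methylthio member, 33%. Within the ethoxy member, at the transition state of the ethoxy member, C8-C9 is further along than O10-C5. Within the methylthio member, at the transition state of the methylthio member, C8-C9 is further along than O10-C5. The transition state is early in both members. We also note where the step ends: the reaction energy in electronic energy between the separate, relaxed molecules of the two sides at ωB97M-V/def2-TZVP//B3LYP-D3(BJ)/def2-SVP in the gas phase for the ethoxy member, -68.5 kcal/mol, is lower than that for the methylthio member, -56.2 kcal/mol.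

That leaves the two alkyne carbons. At the carbon bearing the varied group, the charge on C5 at the transition state of the ethoxy member, 0.27 e, is more positive than that at the transition state of the methylthio member, -0.11 e. At the terminal carbon, the charge on C9 at the transition state of the ethoxy member, -0.33 e, is more negative than that at the transition state of the methylthio member, -0.21 e.

Does the charge on C9 go along with the barrier in this pair?

In this pair the lower barrier in electronic energy above the separated molecules at ωB97M-V/def2-TZVP//B3LYP-D3(BJ)/def2-SVP in the gas phase goes with the more negative charge on C9 at the transition state.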